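`C=C[C:9]#[N+:8][O-:7].CCN(C)[C:2]#[N:6]`

When one group on C9 is exchanged across four members of a single ring-forming reaction, how wide is the spread of the barrier, and which other quantity changes from member to member along with it?

The vinyl member serves as the drawn case: `C=C[C:9]#[N+:8][O-:7].CCN(C)[C:2]#[N:6]>>C=C[c:9]1[n:8][o:7][c:2](N(C)CC)[n:6]1`. Two bonds form in every member, C9-N6 and O7-C2, and the reacting atoms C9, N8, O7, C2 and N6 form a ring of five atoms at the transition state. The partner is the same throughout, `CCN(C)[C:2]#[N:6]`, with a nitrogen bearing an ethyl and a methyl group attached to C2, and with C2 triply bonded to N6 as drawn. Only the molecule that carries C9 varies: `C=C[C:9]#[N+:8][O-:7]` for vinyl, `[O-:7][N+:8]#[C:9]Br` for bromo, `C[C:9]#[N+:8][O-:7]` for methyl and `[O-:7][N+:8]#[C:9]C(F)(F)F` for trifluoromethyl. In each of them C9 is triply bonded to N8 as drawn, N8 bears the positive formal charge and O7 the negative one. The varied group stands directly on C9, a reacting atom that takes up one of the new bonds, and it stays there in the product, where C9 is bonded to both N8 and N6.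

As drawn, the members fall into two groups by the atom that joins the group to C9. Bromo attaches through bromine; vinyl, methyl and trifluoromethyl attach through carbon. Within the carbon group, the attached carbon of vinyl carries a double bond to a further carbon, that of methyl carries three hydrogens and that of trifluoromethyl three fluorines.

How high is the barrier in each case? Energies are given in electronic energy at ωB97M-V/def2-TZVP//B3LYP-D3(BJ)/def2-SVP in the gas phase, unless something else is named, and a barrier is counted from the separated molecules. Across the four members, in rising order of the barrier in electronic energy above the separated molecules at ωB97M-V/def2-TZVP//B3LYP-D3(BJ)/def2-SVP in the gas phase: the vinyl member, 10.5 kcal/mol, and the bromo member, 10.7 kcal/mol, and the trifluoromethyl member, 10.9 kcal/mol, and the methyl member, 11.4 kcal/mol, about the same. The members span a range of 0.9 kcal/mol between the lowest and the highest value of the barrier in electronic energy above the separated molecules at ωB97M-V/def2-TZVP//B3LYP-D3(BJ)/def2-SVP in the gas phase in the series. A second spread comes to a range of 2.2 kcal/mol between the lowest and the highest value of the barrier in electronic energy above the separated molecules at B3LYP-D3(BJ)/def2-SVP in the gas phase in the series.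

The next quantity is the reaction energy: does it change from member to member along with the barrier? For the ring closure as a whole, in rising order of the reaction energy in electronic energy between the separate, relaxed molecules of the two sides at ωB97M-V/def2-TZVP//B3LYP-D3(BJ)/def2-SVP in the gas phase: the bromo member, -75.9 kcal/mol; the trifluoromethyl member, -74.4 kcal/mol; the vinyl member, -69.9 kcal/mol, and the methyl member, -69.2 kcal/mol, about the same.

Then the transition state itself. Which distances does it hold for the two new bonds? In rising order of the length of C9-N6 at the transition state: the trifluoromethyl member, 1.94 Å; the vinyl member, 2.02 Å, and the bromo member, 2.04 Å, and the methyl member, 2.04 Å, about the same. The new bond on the oxygen side comes next. In rising order of the length of O7-C2 at the transition state: the methyl member, 2.36 Å; the vinyl member, 2.43 Å, and the bromo member, 2.45 Å, about the same; the trifluoromethyl member, 2.71 Å.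

The next measure of the two new bonds uses the orders of those bonds. Bond orders are Wiberg bond orders in the IAO basis, at B3LYP-D3(BJ)/def2-SVP. On that measure, the transition state is early in all four members. How far have C9-N6 and O7-C2 each come in the individual members? For the group attached through bromine, C9-N6 stands at 23% of its change in bond order at the transition state of the bromo member, and O7-C2 stands at 13% of its change in bond order. Among the groups attached through carbon, with a double bond on the attached carbon, C9-N6 stands at 26% of its change in bond order at the transition state of the vinyl member, and O7-C2 stands at 14% of its change in bond order. With three hydrogens on the attached carbon, C9-N6 stands at 24% of its change in bond order at the transition state of the methyl member, and O7-C2 stands at 16% of its change in bond order. With three fluorines on the attached carbon, C9-N6 stands at 28% of its change in bond order at the transition state of the trifluoromethyl member, and O7-C2 stands at 10% of its change in bond order.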